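On seeing the two structures, the forecaster pictured a single event in which the three-nitrogen unit would add across the carbon-carbon triple bond and close a ring. The drawn molecules are `N#CCN=[N+]=[N-]` and `C#CC`, and the product is `Cc1cn(CC#N)nn1`, a five-membered ring that carries a methyl group and a cyanomethyl group. In the labelled reaction `N#CC[N:1]=[N+:8]=[N-:3].C[C:2]#[CH:9]>>C[c:2]1[n:3][n:8][n:1](CC#N)[cH:9]1` the cyanomethyl group stands on N1 and the methyl group on C2, while C9 bears only a hydrogen. The bonds N1-C9 and N3-C2 form, and nothing drawn is broken.

The forecaster reasoned that the cyanomethyl group would pull electron density out of the azide through the sigma framework. It thought that the methyl group would push a little density into the alkyne. The forecaster judged both groups to be weak, so it expected a barrier in the usual range of uncatalysed additions of this kind. It reasoned further that bending two linear partners should cost energy, and that part of the price of bringing them together should already be paid in the complex. On the geometry, the forecaster argued that the methyl group on C2 would hold back bonding at the internal carbon and that the terminal nitrogen would trail. The distance from N3 to C2 was therefore expected to be the longer of the two, and the distance from N1 to C9 the shorter. The forecaster concluded that the transition state should be central, since it expected both new bonds to be still long but both partners to be already bent toward the ring.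

Now the calculation, beginning with names: partner A is `N#CC[N:1]=[N+:8]=[N-:3]`, which bears N1, N3 and N8, and partner B is `[CH:9]#[C:2]C`, which bears C2 and C9. The geometry of the saddle point comes before any energy. The optimised structure has N1-C9 measuring 2.21 Å at the transition state. For this contact, the forecast of 2.15 Å for N1-C9 was 0.06 Å too short, which counts as a hit. The other new contact appears with N3-C2 measuring 2.18 Å. The forecast of 2.28 Å for N3-C2 was 0.10 Å too long, which counts as a hit. For reference, the finished ring shows N1-C9 measuring 1.36 Å at the product end of the path and N3-C2 measuring 1.37 Å. The motion across the saddle point is characterised by a single imaginary frequency of 411i cm-1.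

How far have the bonds come at that point? A convention is needed here: charges are IAO charges and bond orders are Wiberg bond orders in the IAO basis, at B3LYP-D3(BJ)/def2-SVP. In the calculation, the bond order of N1-C9 at the transition state, 0.27, and that of N3-C2, 0.29, are about the same. The old multiple bonds are still present, with an N8-N3 bond order of 2.14 at the transition state and a C9-C2 bond order of 2.54. Counted as progress, on average the two forming bonds stand at 22% of their change in bond order, and the structure has a synchronicity of 0.99 at the transition state. As for the place of the saddle point on the path, the blind forecast that the transition state would be central does not hold: the transition state is early.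

What does bending the partners cost? For the energies, what follows is free energy (harmonic, 1 atm) at B3LYP-D3(BJ)/def2-TZVP on geometries from B3LYP-D3(BJ)/def2-SVP in the gas phase wherever nothing else is named, with each barrier counted from the complex of the two partners. The analysis of the fragments finds that the electronic distortion energy of partner A at B3LYP-D3(BJ)/def2-SVP in the gas phase, 18.9 kcal/mol, is larger than that of partner B, 7.7 kcal/mol. Against this cost stands an electronic interaction energy of -12.4 kcal/mol between the two distorted partners at the transition state at B3LYP-D3(BJ)/def2-SVP in the gas phase. The orbitals of the two molecules give the direction of the interaction: the gap from the HOMO of partner A to the LUMO of partner B at B3LYP-D3(BJ)/def2-SVP, 9.2 eV, is larger than the gap from the HOMO of partner B to the LUMO of partner A at B3LYP-D3(BJ)/def2-SVP, 5.7 eV. The flow of charge is on record as well, since partner A has taken up 0.05 e of charge at the transition state.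

The end of the path is marked by a reaction energy of -53.1 kcal/mol in free energy (harmonic, 1 atm) between the minima at the two ends of the path at B3LYP-D3(BJ)/def2-TZVP//B3LYP-D3(BJ)/def2-SVP in the gas phase. The climb itself can be stated in two ways. One is a 14.1 kcal/mol barrier in electronic energy above the separated molecules at B3LYP-D3(BJ)/def2-SVP in the gas phase. The other, from the complex, is a 24.8 kcal/mol barrier in free energy (harmonic, 1 atm) above the complex of the two partners at B3LYP-D3(BJ)/def2-TZVP//B3LYP-D3(BJ)/def2-SVP in the gas phase. On the height of this climb, the blind forecast of 27.0 kcal/mol for the barrier in free energy (harmonic, 1 atm) above the complex of the two partners at B3LYP-D3(BJ)/def2-TZVP//B3LYP-D3(BJ)/def2-SVP in the gas phase was 2.2 kcal/mol too high.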